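`Brc1ccc([CH2:1][OH:6])cc1.[CH2:4]=[O:8]`

What sits on the reacting atoms? C1 bears a benzene ring with a bromine para to it, the hydroxyl oxygen O6 and the hydrogen H1, and O6 bears H6. C4 bears two hydrogens and is double-bonded to O8. The reaction as drawn is `Brc1ccc([CH2:1][OH:6])cc1.[CH2:4]=[O:8]>>Brc1ccc([CH:1]=[O:6])cc1.[OH:8][CH3:4]`. The bonds H1-C4 and H6-O8 form, and H1-C1 and O6-H6 break. C1-O6 rises to a double bond, and C4-O8 drops to a single bond. As drawn, from left to right, this step is an uncatalysed transfer of two hydrogens from an alcohol to a carbonyl group.

What should these groups do to the energy of the step? The forecaster expected H1 to move as a hydride and H6 as a proton. The forecaster reasoned that a benzylic carbon turning into a conjugated carbonyl should give up its hydrogen readily. It judged the para bromine to be a nearly neutral influence. The forecaster thought that formaldehyde would be easy to attack at C4. The forecaster argued that a hydride transfer between two carbons with no metal or acid should still be hard. For the overall energy, the forecaster reasoned that reducing formaldehyde should release more than reducing the aryl aldehyde, because conjugation with the ring would stabilise the aryl aldehyde. It concluded that the transfer should run downhill.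

How high does the saddle point lie? Unless something else is named, an energy here is an electronic energy at ωB97M-V/def2-TZVP on geometries from B3LYP-D3(BJ)/def2-SVP in the gas phase, and a barrier is counted from the separated molecules. For this step the calculation gives a barrier in electronic energy above the separated molecules at ωB97M-V/def2-TZVP//B3LYP-D3(BJ)/def2-SVP in the gas phase that comes to 24.4 kcal/mol. The blind forecast of 31.0 kcal/mol for the barrier in electronic energy above the separated molecules at ωB97M-V/def2-TZVP//B3LYP-D3(BJ)/def2-SVP in the gas phase came out 6.6 kcal/mol too high.

Where can the count start? For two partners it can start at the separated molecules or at the complex they form at the reactant end of the path. The same saddle point has a barrier in electronic energy above the complex of the two partners at ωB97M-V/def2-TZVP//B3LYP-D3(BJ)/def2-SVP in the gas phase that comes to 32.3 kcal/mol. And how far apart do the two zeros lie at the level of the geometries? Counted from the complex of the two partners the barrier in electronic energy at B3LYP-D3(BJ)/def2-SVP in the gas phase is 10.7 kcal/mol higher than counted from the separated molecules. Keep basis-set superposition in mind: with a double-zeta basis, partners that sit close use each other's basis functions, so the complex and the saddle point both come out a few kcal/mol too low relative to the separated molecules.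

What do other levels give on the same geometries? The barrier in electronic energy above the separated molecules in the gas phase, always with the saddle point and the minima on both sides as optimised at B3LYP-D3(BJ)/def2-SVP, comes to 15.1 kcal/mol at B3LYP-D3(BJ)/def2-SVP, 18.0 kcal/mol at B3LYP-D3(BJ)/6-31G(d), 15.7 kcal/mol at PBE0-D3(BJ)/def2-TZVP, 22.9 kcal/mol at ωB97X-D/def2-TZVP and 24.4 kcal/mol at ωB97M-V/def2-TZVP. Each of these can also be read as a shift away from the level of the geometries. To begin with, in electronic energy in the gas phase, the change from B3LYP-D3(BJ)/def2-SVP to B3LYP-D3(BJ)/6-31G(d)//B3LYP-D3(BJ)/def2-SVP raises the barrier, counted from the separated molecules, by 2.9 kcal/mol. Next, in electronic energy in the gas phase, the change from B3LYP-D3(BJ)/def2-SVP to PBE0-D3(BJ)/def2-TZVP//B3LYP-D3(BJ)/def2-SVP moves the barrier, counted from the separated molecules, by 0.6 kcal/mol, which counts as about the same. Then, in electronic energy in the gas phase, the change from B3LYP-D3(BJ)/def2-SVP to ωB97X-D/def2-TZVP//B3LYP-D3(BJ)/def2-SVP raises the barrier, counted from the separated molecules, by 7.8 kcal/mol.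

Where does the step lead? The path has a reaction energy in electronic energy between the minima at the two ends of the path at ωB97M-V/def2-TZVP//B3LYP-D3(BJ)/def2-SVP in the gas phase that comes to -6.8 kcal/mol. The same path also has a reaction energy in electronic energy between the minima at the two ends of the path at B3LYP-D3(BJ)/def2-SVP in the gas phase that comes to -10.1 kcal/mol. The two sides have a reaction energy in electronic energy between the separate, relaxed molecules of the two sides at ωB97M-V/def2-TZVP//B3LYP-D3(BJ)/def2-SVP in the gas phase that comes to -7.7 kcal/mol. The blind forecast of -8.0 kcal/mol for the reaction energy in electronic energy between the separate, relaxed molecules of the two sides at ωB97M-V/def2-TZVP//B3LYP-D3(BJ)/def2-SVP in the gas phase came out 0.3 kcal/mol too low, which counts as a hit.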